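Notes to self on the ring closure of `Cc1c[nH]c(C)n1` to `CC1=NC2(C)NC12`, labelled as `C[c:1]1[n:8][c:5](C)[nH][cH:7]1>>C[C:1]1=[N:8][C:5]2(C)N[CH:7]12`.

Start with what the drawing shows. The reactant is a five-membered ring with two nitrogens. C5 carries a methyl group and sits between N8 and the nitrogen that bears a hydrogen. C1 carries the other methyl group and is bonded to N8 and to C7. C7 carries the ring hydrogen and is the other neighbour of the hydrogen-bearing nitrogen. Across the ring, C5-C7 forms. No bond breaks. In the product C5, C7 and the hydrogen-bearing nitrogen make a three-membered ring, and C1, N8, C5 and C7 make a four-membered ring fused to it. C5 ends up with four single bonds. The only double bond drawn in the product lies between C1 and N8.

What would one expect from the structures alone? The forecaster reasoned that the reactant would give up the stabilization of its conjugated ring, and that the product would pay for two small fused rings. It reasoned that the methyl groups would do next to nothing electronically to help. The product should therefore lie very high above the reactant. The forecaster pictured a transition state that should already have the bicyclic shape, with the new bond almost at bonding distance, so it expected a late transition state only slightly above the product. The forecaster thought that the only event would be this one bond formation, so the path should run as one smooth stage with no plateau.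

Now the calculation. Conventions for the energies: barriers are counted from the minimum at the reactant end of the path; unless something else is named they are given in electronic energy, in the gas phase, at B3LYP-D3(BJ)/def2-SVP. Conventions for the bond data: charges are IAO charges and bond orders are Wiberg bond orders in the IAO basis.

How high is the top? The calculation gives a 103.2 kcal/mol barrier in electronic energy above the minimum at the reactant end of the path at B3LYP-D3(BJ)/def2-SVP in the gas phase. Single points on the same geometries give a 96.8 kcal/mol barrier in electronic energy above the minimum at the reactant end of the path at ωB97M-V/def2-TZVP//B3LYP-D3(BJ)/def2-SVP in the gas phase. On the height: the blind forecast of 85.0 kcal/mol for the barrier in electronic energy above the minimum at the reactant end of the path at B3LYP-D3(BJ)/def2-SVP in the gas phase came out 18.2 kcal/mol too low.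

Where on the path does the top sit? According to the calculation, the transition state comes at 16% of the stretch of the path in which the bonds change. On the position: the blind forecast that the transition state would be late does not hold: judged by how far the bond changes have come, the transition state is early.

Next, walk along the path and keep an eye on the distance across the ring. Just past the top the thing to check is how much bond there is between the two carbons, and the calculation finds that at 24% of the stretch of the path in which the bonds change the electronic energy at B3LYP-D3(BJ)/def2-SVP in the gas phase is 102.7 kcal/mol above the minimum at the reactant end of the path, with C5-C7 at 1.80 Å (bond order 0.48). The halfway mark of the new bond comes soon afterwards: C5-C7 is half changed at 28% of the stretch of the path in which the bonds change.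

What remains is the product end, where the question is what the new bond looks like once it has settled and how much energy is still stored in the molecule. The calculation finds that at 100% of the stretch of the path in which the bonds change the electronic energy at B3LYP-D3(BJ)/def2-SVP in the gas phase is 85.7 kcal/mol above the minimum at the reactant end of the path, with C5-C7 at 1.49 Å (bond order 0.91). At this level the transition state lies further above the product end than the forecaster expected.

Last item, the shape of the profile: the blind forecast that the path would run in one stage holds: the path has a single stage.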